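`O=c1o[cH:4][cH:1][cH:5][c:2]1C(F)(F)F.C1CC1[C:9]#[CH:7]>>O=C1O[C@@H:4]2[CH:1]=[CH:5][C@@:2]1(C(F)(F)F)[C:9](C1CC1)=[CH:7]2`

`O=c1o[cH:4][cH:1][cH:5][c:2]1C(F)(F)F.[CH:9]#[CH:7]>>O=C1O[C@H:4]2[CH:1]=[CH:5][C@:2]1(C(F)(F)F)[CH:9]=[CH:7]2`

Read from left to right, both reactions drawn here are of one class: each is a Diels-Alder reaction of a 2-pyrone with an alkyne.

The diene is the same in both reactions: a six-membered ring of five carbons and one oxygen, with a lactone carbonyl beside the ring oxygen and a trifluoromethyl group on the carbon next to that carbonyl. That carbon is C2; the ring runs from it through C5 and C1 to C4, which is bonded to the ring oxygen. The same two bonds form in each member: C2-C9 and C4-C7. No bond breaks. C5-C1 rises to a double bond, C2-C5 and C1-C4 drop to single bonds, and C9-C7, a triple bond in the alkyne, is a double bond in each product. The alkyne of the cyclopropyl member bears a cyclopropyl ring on C9 and a hydrogen on C7. The alkyne of the hydrogen member is acetylene, with a hydrogen on each of C9 and C7. The group on C9 is the one change between the members, and it sits directly on an atom that gains a bond. Each product is a bridged bicycle: a six-membered carbocycle with two carbon-carbon double bonds, spanned by a lactone bridge. Its bridgeheads are C2, which keeps the trifluoromethyl group, and C4, which keeps the ring oxygen. The product of the cyclopropyl member carries the cyclopropyl ring on the alkene carbon C9, and the product of the hydrogen member carries a hydrogen there.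

For either member a barrier is the height above the separated molecules; which barrier is the lower is said only for gaps over 1.0 kcal/mol; all barriers here are electronic energies in the gas phase; the energies at both levels rest on the geometries optimised at B3LYP-D3(BJ)/def2-SVP.

At B3LYP-D3(BJ)/def2-SVP, the cyclopropyl member has a barrier of 15.4 kcal/mol and the hydrogen member one of 17.9 kcal/mol: the two lie 2.5 kcal/mol apart, and the cyclopropyl member has the lower barrier.

The cyclopropyl member comes to a barrier of 22.7 kcal/mol at ωB97M-V/def2-TZVP, the hydrogen member to one of 22.2 kcal/mol: 0.5 kcal/mol apart, and so too close to call.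

With the change of level the cyclopropyl member's barrier moves by +7.3 kcal/mol and the hydrogen member's by +4.3 kcal/mol; the hydrogen member's barrier less the cyclopropyl member's makes a gap of +2.5 kcal/mol before the change and of -0.5 kcal/mol after, a move of 3.0 kcal/mol.

Among 533 counted pairs that 315 reactions of the class form, the sizes of the moves have these medians: 4.6 kcal/mol for a barrier, 0.6 kcal/mol for a gap; for eight of ten gaps the move is 1.4 kcal/mol or less; where the gap is called at B3LYP-D3(BJ)/def2-SVP, in 344 pairs, the order holds at ωB97M-V/def2-TZVP in 251, turns in 14 and is too close to call in 79; this pair is one of those counted.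

Should a further pair of this class come up, what the gap is at B3LYP-D3(BJ)/def2-SVP serves as the estimate at ωB97M-V/def2-TZVP, and 1.4 kcal/mol is what eight of ten keep within; a single barrier is another matter: its median move, 4.6 kcal/mol, is at least twice the gap's, 0.6 kcal/mol; how true either level is lies outside these numbers.

Here the gap moves by 3.0 kcal/mol and so lies beyond the 1.4 kcal/mol that eight of ten keep; the pair's order, called at B3LYP-D3(BJ)/def2-SVP, comes too close to call at ωB97M-V/def2-TZVP.

How often such an estimate holds was counted on some computed cases of the class; for further cases it may hold less often.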